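Which bonds have to be made and broken, named by their atom labels, in the step `C[c:5]1[cH:6][cH:9]c(=O)o[cH:1]1.FC(F)[C:7]#[CH:2]>>C[C:5]1=[CH:6][C@@H:9]2C(=O)O[C@H:1]1[C:7](C(F)F)=[CH:2]2`?

As drawn, from left to right, this step is a Diels-Alder reaction of a 2-pyrone with an alkyne.

The bonds to be made are C9-C2 and C1-C7, and no atom loses a bonded partner. The pyrone `C[c:5]1[cH:6][cH:9]c(=O)o[cH:1]1` is a six-membered ring of five carbons and one oxygen, with a carbonyl group on a carbon next to the ring oxygen. C9, C6, C5 and C1 are the four carbons of its diene. C1 bears one hydrogen and is bonded to the ring oxygen, C9 bears one hydrogen and is bonded to the carbonyl carbon, and C5, next to C1, bears a methyl group. The partner `[CH:2]#[C:7]C(F)F` is a terminal alkyne: C2 bears one hydrogen and C7 bears a difluoromethyl group. C2-C7 is a triple bond on the left and a double bond on the right. C5-C1 and C9-C6 drop to single bonds, and C6-C5 rises to a double bond. The product `C[C:5]1=[CH:6][C@H:9]2[CH:2]=[C:7](C(F)F)[C@@H:1]1OC2=O` is a bicyclic lactone with C9 and C1 as its bridgehead carbons. Three bridges link them: C6 and C5, C2 and C7, and the carbonyl carbon with the ring oxygen.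

By reaction energy is meant the difference between the separate, relaxed molecules of the two sides; the comparison is of electronic energies in the gas phase; both levels are run on one set of geometries, from B3LYP-D3(BJ)/def2-SVP. At B3LYP/def2-SVP this step's reaction energy is -37.0 kcal/mol; at B3LYP-D3(BJ)/def2-SVP it is -44.8 kcal/mol, a shift of -7.8 kcal/mol. For this class (389 counted steps), the shift has a median of -9.0 kcal/mol, eight of ten from -10.6 kcal/mol to -7.8 kcal/mol; this step is among those counted and lies at the upper end of that span. For a further step in this class, the estimate of the reaction energy at B3LYP-D3(BJ)/def2-SVP is the value at B3LYP/def2-SVP less 9.0 kcal/mol, with a margin of 1.6 kcal/mol, that span's farthest reach from its median; the margin tells how well the one level can stand in for the other in this class, not how accurate either is. Worked on this step, -37.0 kcal/mol less 9.0 kcal/mol makes -46.0 kcal/mol, where B3LYP-D3(BJ)/def2-SVP gives -44.8 kcal/mol, a gap of 1.2 kcal/mol, inside the margin.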